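How high is the barrier for `CO[C:5](=[O:3])[N-:2][N+:8]#[C:6]c1cccc(Cl)c1>>CO[c:5]1[o:3][c:6](-c2cccc(Cl)c2)[n:8][n:2]1`, and how far does that number differ from one level of theory to another?

Let us take the bonds to be made and broken: C6-O3 forms, and no bond is drawn as breaking. On the left, O3 is double-bonded to C5, which also carries the methoxy group and N2. N2 bears the negative charge, N8 the positive charge, and C6 holds the chlorophenyl ring. On the right, the charges are gone and a ring of five atoms stands: O3, C5, N2, N8 and C6. In that drawing C5-O3 drops to a single bond, C6-N8 drops from a triple to a double bond and N2-C5 rises to a double bond. As drawn, from left to right, this step is a ring closure of an N-acyl nitrile imine to a 1,3,4-oxadiazole. The ring closes through the carbonyl oxygen of the alkoxycarbonyl group on nitrogen, not through that group's alkoxy oxygen.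

The saddle point and the minima on both sides were optimised at B3LYP-D3(BJ)/def2-SVP in the gas phase, and every other level here is a single point on those geometries. So there are three things to ask. How high is the saddle point? What is the reaction energy? How far do the other levels lie from the level of the optimisation?

For the numbers that now come, energies are given in electronic energy at B3LYP-D3(BJ)/def2-SVP in the gas phase, unless something else is named, and a barrier is counted from the reactant at its lowest located minimum. The calculation gives a barrier of 11.3 kcal/mol above the reactant at its lowest located minimum, in electronic energy at B3LYP-D3(BJ)/def2-SVP in the gas phase. The closure of the ring carries a reaction energy of -22.6 kcal/mol between the reactant and the product, each at its lowest located minimum, in electronic energy at B3LYP-D3(BJ)/def2-SVP in the gas phase.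

Now change the basis set alone, keeping the same functional, and on those geometries the result is a barrier of 11.4 kcal/mol above the reactant at its lowest located minimum, in electronic energy at B3LYP-D3(BJ)/def2-TZVP//B3LYP-D3(BJ)/def2-SVP in the gas phase. With it comes a reaction energy of -21.3 kcal/mol between the reactant and the product, each at its lowest located minimum, in electronic energy at B3LYP-D3(BJ)/def2-TZVP//B3LYP-D3(BJ)/def2-SVP in the gas phase. With B3LYP-D3(BJ)/def2-SVP as the reference, B3LYP-D3(BJ)/def2-TZVP//B3LYP-D3(BJ)/def2-SVP moves the barrier, counted from the reactant at its lowest located minimum, by no more than 0.1 kcal/mol, which counts as about the same, in electronic energy in the gas phase.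

A second functional comes next, with two basis sets. On the same geometries its first basis set yields a barrier of 11.8 kcal/mol above the reactant at its lowest located minimum, in electronic energy at M06-2X/6-31G(d)//B3LYP-D3(BJ)/def2-SVP in the gas phase. Beside it stands a reaction energy of -32.0 kcal/mol between the reactant and the product, each at its lowest located minimum, in electronic energy at M06-2X/6-31G(d)//B3LYP-D3(BJ)/def2-SVP in the gas phase. With B3LYP-D3(BJ)/def2-SVP as the reference, M06-2X/6-31G(d)//B3LYP-D3(BJ)/def2-SVP moves the barrier, counted from the reactant at its lowest located minimum, by no more than 0.5 kcal/mol, which counts as about the same, in electronic energy in the gas phase. Its second basis set yields a barrier of 13.3 kcal/mol above the reactant at its lowest located minimum, in electronic energy at M06-2X/def2-TZVP//B3LYP-D3(BJ)/def2-SVP in the gas phase. The ring closure there comes with a reaction energy of -28.2 kcal/mol between the reactant and the product, each at its lowest located minimum, in electronic energy at M06-2X/def2-TZVP//B3LYP-D3(BJ)/def2-SVP in the gas phase. With B3LYP-D3(BJ)/def2-SVP as the reference, M06-2X/def2-TZVP//B3LYP-D3(BJ)/def2-SVP gives a barrier, counted from the reactant at its lowest located minimum, that is 2.0 kcal/mol higher, in electronic energy in the gas phase.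

A third functional uses the basis set of the optimisation and gives a barrier of 11.8 kcal/mol above the reactant at its lowest located minimum, in electronic energy at ωB97X-D/def2-SVP//B3LYP-D3(BJ)/def2-SVP in the gas phase. Its partner number is a reaction energy of -28.6 kcal/mol between the reactant and the product, each at its lowest located minimum, in electronic energy at ωB97X-D/def2-SVP//B3LYP-D3(BJ)/def2-SVP in the gas phase. With B3LYP-D3(BJ)/def2-SVP as the reference, ωB97X-D/def2-SVP//B3LYP-D3(BJ)/def2-SVP moves the barrier, counted from the reactant at its lowest located minimum, by no more than 0.5 kcal/mol, which counts as about the same, in electronic energy in the gas phase.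

The last level of our round, on those same geometries, has a barrier of 9.6 kcal/mol above the reactant at its lowest located minimum, in electronic energy at ωB97M-V/def2-TZVP//B3LYP-D3(BJ)/def2-SVP in the gas phase. With it goes a reaction energy of -31.5 kcal/mol between the reactant and the product, each at its lowest located minimum, in electronic energy at ωB97M-V/def2-TZVP//B3LYP-D3(BJ)/def2-SVP in the gas phase. With B3LYP-D3(BJ)/def2-SVP as the reference, ωB97M-V/def2-TZVP//B3LYP-D3(BJ)/def2-SVP gives a barrier, counted from the reactant at its lowest located minimum, that is 1.7 kcal/mol lower, in electronic energy in the gas phase.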